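`C[C@@H]1[C@@H]([N+](=O)[O-])[C@:3]2(C)[N:7]=[CH:9][C@H:2]1[N:5]=[N:1]2`

Two bonds have to break, C3-N1 and N5-C2, and we write the step on the board to keep them in view: `C[C@@H]1[C@@H]([N+](=O)[O-])[C@:3]2(C)[N:7]=[CH:9][C@H:2]1[N:5]=[N:1]2>>C[C@@H]1[C@@H]([N+](=O)[O-])[C:3](C)=[N:7][CH:9]=[CH:2]1.[N:5]#[N:1]`. As drawn, from left to right, this step is a retro-Diels-Alder loss of dinitrogen from the bicyclic adduct of an azine and an alkene.

Let us read the drawing atom by atom. The reactant `C[C@H]1[C@H:2]2[CH:9]=[N:7][C@:3](C)([N:1]=[N:5]2)[C@@H]1[N+](=O)[O-]` has two bridgehead carbons, C3 and C2. C3 carries a methyl group and is joined to N1, to N7 and to the ring carbon that holds the nitro group. C2 carries a hydrogen and is joined to N5, to C9 and to the ring carbon that holds the second methyl group. Three bridges of two atoms each run between these bridgeheads: N1 and N5, doubly bonded to each other; N7 and C9, also doubly bonded; and the two saturated carbons with their nitro and methyl groups.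

Now we cut C3-N1 and N5-C2 on the board. The pair N1 and N5 leaves as dinitrogen, `[N:5]#[N:1]`, and N1-N5 rises to a triple bond. What stays behind is `C[C:3]1=[N:7][CH:9]=[CH:2][C@H](C)[C@H]1[N+](=O)[O-]`, a six-membered ring with one nitrogen in it. The bookkeeping in that ring goes like this: C3-N7 rises to a double bond, C2-C9 rises to a double bond, and C9-N7 drops to a single bond. No bond forms between atoms that start apart. The bonds of the nitro group and of the methyl groups stand outside our list.

Three things are open on this board. How high is the climb from the reactant? Where along the path does the transition state lie? And do C3-N1 and N5-C2 change together, or one after the other?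

We fix two conventions in the corner of the board. Energies are given in electronic energy at B3LYP-D3(BJ)/def2-SVP in the gas phase, unless something else is named, and a barrier is counted from the minimum at the reactant end of the path. The bond orders are of Wiberg's kind, in the IAO basis.

Our eyes go to the bridgeheads. For the distances from C3 to N1 and from C2 to N5, at 1% of the stretch of the path in which the bonds change the electronic energy at B3LYP-D3(BJ)/def2-SVP in the gas phase is 1.2 kcal/mol above the minimum at the reactant end of the path, with C3-N1 at 1.58 Å (bond order 0.86), N5-C2 at 1.56 Å (0.88).

Now the top of the climb. Where does it stand? The transition state lies at 25% of the stretch of the path in which the bonds change, and judged by how far the bond changes have come, the transition state is early. The climb to the saddle point comes out as a barrier of 6.4 kcal/mol in electronic energy above the minimum at the reactant end of the path at B3LYP-D3(BJ)/def2-SVP in the gas phase, and beside it stands a barrier of 10.0 kcal/mol in electronic energy above the minimum at the reactant end of the path at ωB97M-V/def2-TZVP//B3LYP-D3(BJ)/def2-SVP in the gas phase.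

Past the saddle point we stay with the same two pairs of atoms, C3 with N1 and C2 with N5, and we look at them close to the far side of the stretch. At 95% of the stretch of the path in which the bonds change the electronic energy at B3LYP-D3(BJ)/def2-SVP in the gas phase is 22.3 kcal/mol below the minimum at the reactant end of the path, with C3-N1 at 2.46 Å (bond order 0.05), N5-C2 at 2.51 Å (0.05). At 95% of that stretch the path is not yet at its end: the energy there lies 14.4 kcal/mol above the minimum at the product end of the path. The step has a reaction energy of -36.7 kcal/mol in electronic energy between the minima at the two ends of the path at B3LYP-D3(BJ)/def2-SVP in the gas phase.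

How do C3-N1 and N5-C2 run against each other? C3-N1 is half changed at 33% of the stretch of the path in which the bonds change, and N5-C2 is half changed at 33% of that stretch. C3-N1 and N5-C2 are about equally far along at the transition state. Along the path N5-C2 and C3-N1 change together.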